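Let us begin with the bonds that have to be made and broken, and for that you need the labelled reaction in front of you: `Clc1cccc([N:4]=[N+:5]=[N-:9])c1.C[C:8]1=[CH:2]C1>>C[C@@:8]12C[C@@H:2]1[N:4](c1cccc(Cl)c1)[N:5]=[N:9]2`. As drawn, from left to right, this step is a 1,3-dipolar cycloaddition of an azide to an alkene.

What has to be made? N4-C2 and N9-C8: two new bonds, each joining a nitrogen of the azide to a carbon of the alkene. And what has to be broken? Nothing breaks outright. N4-N5 drops to a single bond, and C2-C8 drops to a single bond. N5-N9 is drawn as a double bond on both sides of the arrow.

Who are the partners? On the left you have `[N-:9]=[N+:5]=[N:4]c1cccc(Cl)c1`, an aryl azide. Its benzene ring carries chlorine meta to the azide group. The azide is the chain of N4, N5 and N9: N4 is bonded to the benzene ring, N5 in the middle bears a formal positive charge, and N9 at the end bears a formal negative charge. The other partner is `C[C:8]1=[CH:2]C1`, a cyclopropene, with a three-membered carbon ring made of C8, C2 and one methylene carbon. C2-C8 is the double bond of that ring. What sits on those two carbons? C8 bears a methyl group, and C2 bears one hydrogen. At the saddle point the reacting atoms N4, N5, N9, C8 and C2 form a ring of five atoms.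

Now the right-hand side, `C[C@@:8]12C[C@@H:2]1[N:4](c1cccc(Cl)c1)[N:5]=[N:9]2`. Its new ring of C2, C8, N9, N5 and N4 shares C2-C8 with the three-membered ring. C8 now bears N9 beside its methyl group, C2 bears N4 beside its hydrogen, N4 keeps the aryl group, and the formal charges are gone.

The geometries come from B3LYP-D3(BJ)/def2-SVP; the barriers, electronic energies in the gas phase, count from the separated molecules. +3.1 kcal/mol: by so much this step's barrier moves from B3LYP-D3(BJ)/def2-SVP, 10.0 kcal/mol, to B3LYP-D3(BJ)/def2-TZVP, 13.1 kcal/mol. Eight of ten of the 443 steps of its class computed alike show a move between +3.4 kcal/mol and +5.3 kcal/mol, with a median of +4.2 kcal/mol: this step lies under the lower end of that span. In eight of ten or more of these steps the class's median, added to the barrier at B3LYP-D3(BJ)/def2-SVP, gave the barrier at B3LYP-D3(BJ)/def2-TZVP to within 1.1 kcal/mol: on a next step of the class computed alike allow for that much. On this step itself 10.0 kcal/mol with the median added gives 14.2 kcal/mol, 1.1 kcal/mol from the 13.1 kcal/mol at B3LYP-D3(BJ)/def2-TZVP: within that allowance.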